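Which bonds have to be made and broken, and between which labelled atoms, in `C[CH:8]=[N+:9]=[N-:6].C/[CH:5]=[N:4]/c1ccc(F)cc1>>C[C@H:8]1[N:9]=[N:6][N:4](c2ccc(F)cc2)[C@@H:5]1C`?

As drawn, from left to right, this step is a 1,3-dipolar cycloaddition of a diazo compound to an imine.

The bonds to be made are C8-C5 and N6-N4. No bond is drawn as breaking outright: C8-N9 drops to a single bond, and C5-N4 drops to a single bond. The diazo compound `C[CH:8]=[N+:9]=[N-:6]` is diazoethane, a chain of C8, N9 and N6 in which N9 carries the formal positive charge and N6 the formal negative charge; C8 bears one methyl group and one hydrogen. The imine `C/[CH:5]=[N:4]/c1ccc(F)cc1` has its double bond between C5 and N4. C5 bears one methyl group and one hydrogen, and N4 bears a para-fluorophenyl group, drawn trans to the methyl group on C5. In the product `C[C@@H:5]1[C@@H:8](C)[N:9]=[N:6][N:4]1c1ccc(F)cc1` the new bonds close a five-membered ring of C8, N9, N6, N4 and C5, and the formal charges on N9 and N6 are gone. N4 carries three single bonds, to N6, to C5 and to the aryl ring. C8 and C5 are stereocentres in the product.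

Nothing was optimised in a solvent model: the gas-phase geometries are kept, and the energy in such a model is computed on them as they are; one level serves throughout, B3LYP-D3(BJ)/def2-SVP, and the energies are electronic; every barrier is taken from the separated molecules.

This step's barrier is 10.9 kcal/mol in a conductor-like polarizable continuum model of acetonitrile and 10.4 kcal/mol in the SMD (solvation model based on density) continuum model of acetonitrile, and the shift is -0.5 kcal/mol.

Across the 65 steps counted in this class, the same change of model shifts the barrier by -0.9 kcal/mol in the median, and by -1.5 kcal/mol to -0.4 kcal/mol in eight of ten; this step is one of the counted; it lies within that span.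

For a further step that belongs to this class, the estimate of the barrier in the SMD model of acetonitrile is the value in the conductor-like model of acetonitrile less 0.9 kcal/mol; the margin that goes with the estimate is 0.6 kcal/mol, the farthest that the span runs from its median; the margin speaks of the shift alone and leaves open whether either model is right; at 0.6 kcal/mol the margin is over half of the median's 0.9 kcal/mol: the rule says which way the barrier shifts rather than how far.

Taking this step as the case, 10.9 kcal/mol less 0.9 kcal/mol is 10.0 kcal/mol; in the SMD model of acetonitrile the calculation finds 10.4 kcal/mol, a distance of 0.4 kcal/mol, inside the margin; without the 0.9 kcal/mol of the rule the gap is 0.5 kcal/mol.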